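Start with what you can read off the drawing of this step: `[CH:2]#[N+:3][CH2-:4].Brc1ccc([C:6]#[CH:9])cc1>>Brc1ccc([C:6]2=[CH:9][CH:2]=[N:3][CH2:4]2)cc1`. Take the left-hand partner and look at its three heavy atoms. C2 carries one hydrogen and has a triple bond to N3. N3 bears a formal positive charge, and its other neighbour is C4, a methylene end with a formal negative charge. Now turn to the alkyne. You see that C9 is the terminal carbon and carries one hydrogen. C6 carries the benzene ring, and that ring has its bromine on the carbon opposite the one joined to C6.

As drawn, from left to right, this step is a 1,3-dipolar cycloaddition of a nitrile ylide to an alkyne.

Now compare the two sides of the arrow. On the right you find a ring of five atoms. Walk round it and you meet C6, C9, C2, N3 and C4. Two bonds form to close it, C2-C9 and C4-C6. C4 ends up bonded to C6, the carbon with the benzene ring, and C2 to C9, the carbon with the hydrogen. N3 stays between C2 and C4, so the left-hand partner supplies three ring atoms, and C6 and C9 supply the other two. C6 and C9 stay joined, now by a double bond as drawn, C2-N3 also drops from a triple to a double bond, and the ring shows no formal charges.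

Now follow the reaction along its path from the left side of the arrow to the right. Two conventions for what comes next. Unless something else is named, an energy here is an electronic energy at B3LYP-D3(BJ)/def2-SVP in the gas phase, and a barrier is counted from the complex of the two partners. Bond orders are Wiberg bond orders in the IAO basis and charges are IAO charges.

Put your eye on the two bonds of the ring, C2-C9 and C4-C6. 1% into the stretch of the path in which the bonds change, the electronic energy at B3LYP-D3(BJ)/def2-SVP in the gas phase stands at 5.4 kcal/mol above the complex of the two partners; C2-C9 is 2.63 Å long (bond order 0.08), C4-C6 is 2.81 Å long (0.05).

Where does the transition state lie? The transition state lies at 24% of the stretch of the path in which the bonds change. How far have the two forming bonds come there? The two forming bonds have made 19% of their change in bond order at the transition state, on average: by that measure (under 40% early, over 60% late) it is early; where it lies on the way, in per cent of the stretch, is another measure. And how high is it? The climb comes out as a barrier in electronic energy above the complex of the two partners at B3LYP-D3(BJ)/def2-SVP in the gas phase that comes to 9.3 kcal/mol. Beside it stands a barrier in electronic energy above the complex of the two partners at ωB97M-V/def2-TZVP//B3LYP-D3(BJ)/def2-SVP in the gas phase that comes to 11.5 kcal/mol. The path runs in one stage.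

Where do C2-C9 and C4-C6 stand on the other side of the transition state? 77% into the stretch of the path in which the bonds change, the electronic energy at B3LYP-D3(BJ)/def2-SVP in the gas phase stands at 44.0 kcal/mol below the complex of the two partners; C2-C9 is 1.65 Å long (bond order 0.96), C4-C6 is 1.98 Å long (0.76). The point at 77% of that stretch is not the path's end: its energy stands 45.9 kcal/mol above the minimum at the product end of the path. The calculation finds a reaction energy in electronic energy between the minima at the two ends of the path at B3LYP-D3(BJ)/def2-SVP in the gas phase that comes to -89.9 kcal/mol.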